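A: In `Fc1cccc([C:8]([C:6]2=[C:3]([CH3:9])CCC2)=[O:7])c1>>Fc1cccc(/[C:8](=[C:6]2\CCC[C:3]2=[CH2:9])[OH:7])c1` a methyl carbon, C9, sits on C3, C3 is double-bonded to C6, and C6 carries the carbonyl carbon C8 with its oxygen O7. C8 also bears the fluorophenyl ring.

B: What has to change?

A: H9 leaves C9 and lands on O7, so H9-C9 breaks and H9-O7 forms. As drawn, C9-C3 rises to a double bond, C3-C6 drops to a single bond, C6-C8 rises to a double bond and C8-O7 drops to a single bond. As drawn, from left to right, this step is a [1,5] sigmatropic shift of hydrogen from a methyl group, cis to the carbonyl group, to the oxygen of an enone or enal, giving a dienol.

B: What would one expect from the structures alone?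

A: The forecaster reasoned that the strong carbon-hydrogen bond at the methyl group would make the climb hard. It argued that the hydrogen would have to bridge a long, nearly linear arrangement. The carbonyl would also have to rotate toward the methyl side. The fluorophenyl ring was expected to offer no help.

B: And the far end?

A: The forecaster reasoned that giving up the carbon-oxygen double bond and a methyl carbon-hydrogen bond for a carbon-carbon double bond and an oxygen-hydrogen bond should cost energy. The longer conjugation and the hydroxyl on the diene might recover some of that. The exocyclic methylene was thought to be a less favorable double bond than the tetrasubstituted one in the ring. On balance the dienol was expected to lie above the ketone.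

B: How high is the saddle point?

A: What follows is electronic energy at ωB97M-V/def2-TZVP on geometries from B3LYP-D3(BJ)/def2-SVP in the gas phase, with each barrier counted from the reactant at its lowest located minimum, wherever nothing else is named. The calculation finds a barrier that comes to 31.8 kcal/mol above the reactant at its lowest located minimum, in electronic energy at ωB97M-V/def2-TZVP//B3LYP-D3(BJ)/def2-SVP in the gas phase. The blind forecast of 41.0 kcal/mol for the barrier in electronic energy above the reactant at its lowest located minimum at ωB97M-V/def2-TZVP//B3LYP-D3(BJ)/def2-SVP in the gas phase was 9.2 kcal/mol too high.

B: And the next kinds of energy?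

A: Zero-point energy gives a barrier that comes to 29.0 kcal/mol above the reactant at its lowest located minimum, in electronic energy with zero-point energy at ωB97M-V/def2-TZVP//B3LYP-D3(BJ)/def2-SVP in the gas phase. Enthalpy comes with a barrier that comes to 28.3 kcal/mol above the reactant at its lowest located minimum, in enthalpy at ωB97M-V/def2-TZVP//B3LYP-D3(BJ)/def2-SVP in the gas phase. Free energy brings a barrier that comes to 30.1 kcal/mol above the reactant at its lowest located minimum, in free energy (harmonic, 1 atm) at ωB97M-V/def2-TZVP//B3LYP-D3(BJ)/def2-SVP in the gas phase.

B: What about the soft modes?

A: The treatment after Grimme gives each vibration an entropy between that of a harmonic oscillator and that of a free rotor, closer to the rotor the softer the vibration, while zero-point energy and enthalpy stay harmonic. It yields a barrier that comes to 29.8 kcal/mol above the reactant at its lowest located minimum, in free energy (low modes after Grimme, 1 atm) at ωB97M-V/def2-TZVP//B3LYP-D3(BJ)/def2-SVP in the gas phase. With the molar standard state, the harmonic treatment has a barrier that comes to 30.1 kcal/mol above the reactant at its lowest located minimum, in free energy (harmonic, 1 M) at ωB97M-V/def2-TZVP//B3LYP-D3(BJ)/def2-SVP in the gas phase. The Grimme treatment there has a barrier that comes to 29.8 kcal/mol above the reactant at its lowest located minimum, in free energy (low modes after Grimme, 1 M) at ωB97M-V/def2-TZVP//B3LYP-D3(BJ)/def2-SVP in the gas phase.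

B: From where is all that counted?

A: So far, from the reactant at its lowest located minimum. The path itself starts from a minimum of its own. That zero carries a barrier that comes to 30.6 kcal/mol above the minimum at the reactant end of the path, in electronic energy at ωB97M-V/def2-TZVP//B3LYP-D3(BJ)/def2-SVP in the gas phase.

B: Where does the step lead?

A: The step has an 11.7 kcal/mol reaction energy between the minima at the two ends of the path, in electronic energy at ωB97M-V/def2-TZVP//B3LYP-D3(BJ)/def2-SVP in the gas phase. The geometry level gives an 11.1 kcal/mol reaction energy between the minima at the two ends of the path, in electronic energy at B3LYP-D3(BJ)/def2-SVP in the gas phase. The same step shows a 12.8 kcal/mol reaction energy between the reactant and the product, each at its lowest located minimum, in electronic energy at ωB97M-V/def2-TZVP//B3LYP-D3(BJ)/def2-SVP in the gas phase. The blind forecast of 13.0 kcal/mol for the reaction energy in electronic energy between the reactant and the product, each at its lowest located minimum at ωB97M-V/def2-TZVP//B3LYP-D3(BJ)/def2-SVP in the gas phase was 0.2 kcal/mol too high, which counts as a hit.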